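`[CH2:8]=[N+:5]=[N-:2].CC(C)(C)[C:9]#[CH:7]`

Two bonds have to be made: C8-C9 and N2-C7. Here is the step as drawn: `[CH2:8]=[N+:5]=[N-:2].CC(C)(C)[C:9]#[CH:7]>>CC(C)(C)[C:9]1=[CH:7][N:2]=[N:5][CH2:8]1`. I sort out who is who. On the left sits `[CH2:8]=[N+:5]=[N-:2]`, with C8 as the methylene end, N5 in the middle and N2 at the terminus. N5 carries the positive formal charge and N2 the negative one. The other partner is `CC(C)(C)[C:9]#[CH:7]`. Its C9 bears the tert-butyl group and its C7 bears the hydrogen. C9-C7 is a triple bond there.

On the right stands `CC(C)(C)[C:9]1=[CH:7][N:2]=[N:5][CH2:8]1`. I walk round its ring: C9, C7, N2, N5, C8, and back to C9. That is a ring of five atoms, and it holds both new bonds. C8, N5 and N2 come from the one partner, C9 and C7 from the other. The tert-butyl group still stands on C9. C7 keeps its hydrogen, and C8 keeps both of its hydrogens. C8 now has single bonds to N5 and C9, so C8-N5 drops to a single bond. C9-C7 is drawn double in the ring. N5 and N2 carry no formal charge on the right.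

As drawn, from left to right, this step is a 1,3-dipolar cycloaddition of a diazo compound to an alkyne.

Now I need numbers, and I fix the terms first. Unless something else is named, barriers are counted from the complex of the two partners and given in electronic energy, in the gas phase, at B3LYP-D3(BJ)/def2-SVP. The bond orders are of Wiberg's kind, in the IAO basis and the charges are IAO charges. I take what is open one thing at a time.

Where does the transition state lie? 32% of the stretch of the path in which the bonds change lies before the transition state. How high does it stand? The calculation gives an 18.9 kcal/mol barrier in electronic energy above the complex of the two partners at B3LYP-D3(BJ)/def2-SVP in the gas phase. Beside it stands a 21.0 kcal/mol barrier in electronic energy above the complex of the two partners at ωB97M-V/def2-TZVP//B3LYP-D3(BJ)/def2-SVP in the gas phase. How far have the bond changes come at the transition state? Judged by how far the bond changes have come at the transition state, 26% on average (under 40% early, over 60% late), the transition state is early; the per cent of the stretch says where it lies on the way, which is another measure. The path has a single stage.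

I move on along the path. Where do C8-C9 and N2-C7 stand beyond the saddle point? At 50% of the stretch of the path in which the bonds change, the electronic energy at B3LYP-D3(BJ)/def2-SVP in the gas phase is 12.5 kcal/mol above the complex of the two partners, with C8-C9 at 2.06 Å (bond order 0.58), N2-C7 at 2.12 Å (0.51). I stay with the same four atoms: C8, C9, N2 and C7. At 97% of that stretch the energy is -39.7 kcal/mol, with C8-C9 at 1.54 Å (bond order 0.99), N2-C7 at 1.58 Å (1.00). From the point at 97% of that stretch the energy has 11.2 kcal/mol yet to fall to the minimum at the product end of the path. For the whole step I write down a -50.9 kcal/mol reaction energy in electronic energy between the minima at the two ends of the path at B3LYP-D3(BJ)/def2-SVP in the gas phase.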